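`O=[C:9]1[CH2:8][C:5](c2ccc(F)cc2)=[C:1](C(F)(F)F)[CH2:4][O:6]1`

A fluorophenyl group sits on C5 and a trifluoromethyl group on C1, and these two carbons share the double bond of the ring. The ring itself has six members. Next to C5 stands the methylene carbon C8, joined to the carbonyl carbon C9; next to C1 stands the methylene carbon C4, joined to the ring oxygen O6. The step as drawn is `O=[C:9]1[CH2:8][C:5](c2ccc(F)cc2)=[C:1](C(F)(F)F)[CH2:4][O:6]1>>O=[C:9]=[O:6].Fc1ccc([C:5](=[CH2:8])[C:1](C(F)(F)F)=[CH2:4])cc1`. As drawn, from left to right, this step is a retro-hetero-Diels-Alder loss of carbon dioxide from a 3,6-dihydro-2-pyranone to a diene. C8-C9 and C4-O6 break. C8-C5, C1-C4 and O6-C9 each rise to a double bond, and C5-C1 drops to a single bond.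

The forecaster reasoned that two strong single bonds would have to be partly severed before the new double bonds formed, and it expected a slow step. The fluorophenyl group on C5 should lower the transition state a little through conjugation with the developing C5-C8 double bond. For the balance of the reaction, the forecaster reasoned that two single bonds of normal strength would be traded for a conjugated diene double bond and the strong second carbonyl bond of carbon dioxide. The gain in conjugation of the product was expected to be offset by the loss of the ring and of the ester's stabilisation. The two sides should therefore lie close together, with the products expected slightly above the reactant.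

For the height of the climb, energies are given in electronic energy at ωB97M-V/def2-TZVP//B3LYP-D3(BJ)/def2-SVP in the gas phase, unless something else is named, and a barrier is counted from the reactant at its lowest located minimum. The calculation finds a 43.7 kcal/mol barrier in electronic energy above the reactant at its lowest located minimum at ωB97M-V/def2-TZVP//B3LYP-D3(BJ)/def2-SVP in the gas phase. The blind forecast of 37.0 kcal/mol for the barrier in electronic energy above the reactant at its lowest located minimum at ωB97M-V/def2-TZVP//B3LYP-D3(BJ)/def2-SVP in the gas phase lies 6.7 kcal/mol under the calculated value.

The minimum at the reactant end of the path is a starting point of its own. Counted from there, the step has a 43.3 kcal/mol barrier in electronic energy above the minimum at the reactant end of the path at ωB97M-V/def2-TZVP//B3LYP-D3(BJ)/def2-SVP in the gas phase.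

The same geometries can also be taken through other levels. On the geometries optimised at B3LYP-D3(BJ)/def2-SVP, the saddle point's and those of the minima on both sides, the barrier in electronic energy above the reactant at its lowest located minimum in the gas phase comes to 37.7 kcal/mol at B3LYP-D3(BJ)/def2-SVP, 38.1 kcal/mol at B3LYP/6-31G(d), 36.6 kcal/mol at B3LYP-D3(BJ)/6-31G(d), 46.7 kcal/mol at M06-2X/6-31G(d) and 43.7 kcal/mol at ωB97M-V/def2-TZVP. Each of these levels has its shift against the geometry's own level. To begin with, going from B3LYP-D3(BJ)/def2-SVP to B3LYP/6-31G(d)//B3LYP-D3(BJ)/def2-SVP, in electronic energy in the gas phase, moves the barrier, counted from the reactant at its lowest located minimum, by 0.3 kcal/mol, which counts as about the same. In the same comparison, going from B3LYP-D3(BJ)/def2-SVP to B3LYP-D3(BJ)/6-31G(d)//B3LYP-D3(BJ)/def2-SVP, in electronic energy in the gas phase, lowers the barrier, counted from the reactant at its lowest located minimum, by 1.1 kcal/mol. Likewise, going from B3LYP-D3(BJ)/def2-SVP to M06-2X/6-31G(d)//B3LYP-D3(BJ)/def2-SVP, in electronic energy in the gas phase, raises the barrier, counted from the reactant at its lowest located minimum, by 9.0 kcal/mol.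

Where the step leads comes last. The path has a -2.5 kcal/mol reaction energy in electronic energy between the minima at the two ends of the path at ωB97M-V/def2-TZVP//B3LYP-D3(BJ)/def2-SVP in the gas phase. The geometry's own level gives a -2.6 kcal/mol reaction energy in electronic energy between the minima at the two ends of the path at B3LYP-D3(BJ)/def2-SVP in the gas phase. The two sides have a 1.2 kcal/mol reaction energy in electronic energy between the separate, relaxed molecules of the two sides at ωB97M-V/def2-TZVP//B3LYP-D3(BJ)/def2-SVP in the gas phase. The blind forecast of 2.0 kcal/mol for the reaction energy in electronic energy between the separate, relaxed molecules of the two sides at ωB97M-V/def2-TZVP//B3LYP-D3(BJ)/def2-SVP in the gas phase lies 0.8 kcal/mol over the calculated value and counts as a hit.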